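`C[B:5](C)[C@H:2]1[CH:3]=[CH:1][CH:9]=[C:6]1c1c(F)c(F)c(F)c(F)c1F>>C[B:5](C)[C@@H:3]1[CH:2]=[C:6](c2c(F)c(F)c(F)c(F)c2F)[CH:9]=[CH:1]1`

`C[B:5](C)[C@H:2]1[CH:3]=[CH:1][CH:9]=[C:6]1Br>>C[B:5](C)[C@@H:3]1[CH:2]=[C:6](Br)[CH:9]=[CH:1]1`

The pair shown is made of two reactions of a single class: from left to right as drawn, a [1,5]-sigmatropic shift of a boryl group around a cyclopentadiene ring each time.

One group is changed: the pentafluorophenyl member carries a pentafluorophenyl ring on C6 where the bromo member carries a bromine atom. On the left-hand side of each reaction stands a cyclopentadiene ring of five carbons, C2, C3, C1, C9 and C6. C2 is the saturated ring carbon. It holds one hydrogen and the boron atom B5, and B5 bears two methyl groups. The ring double bonds on this side are C3-C1 and C9-C6. On the right-hand side stands a cyclopentadiene ring made of the same five carbons, with C3 as the saturated carbon, holding one hydrogen and B5. The ring double bonds on this side are C2-C6 and C1-C9.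

For both members, B5-C3 forms and B5-C2 breaks. C3-C1 drops to a single bond, and so does C9-C6. C2-C6 rises to a double bond, and so does C1-C9. The changed group stands on C6, an atom at one end of both C2-C6 and C9-C6. On the left-hand side, C6 is next to C2, the carbon that holds boron. On the right-hand side, C2 lies between C6 and C3, and C3 is the carbon that holds boron, which places C6 two bonds from it.

One definition serves both members: right-hand side less left-hand side, taken between the reactant and the product, each at its lowest located minimum; what is compared throughout is the electronic reaction energy in the gas phase; the same structures, those optimised at B3LYP-D3(BJ)/def2-SVP, are used at both levels; a difference of 1.0 kcal/mol or less is too close to call; above that, the lower reaction energy is the more negative or less positive one.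

The reaction energies at B3LYP-D3(BJ)/def2-SVP are 4.2 kcal/mol (the pentafluorophenyl member) and 1.3 kcal/mol (the bromo member); the bromo member's reaction energy is the lower of the two, by 2.9 kcal/mol.

The pentafluorophenyl member has a reaction energy of 3.1 kcal/mol at B3LYP-D3(BJ)/def2-TZVP, the bromo member one of 1.1 kcal/mol; the bromo member's reaction energy is the lower of the two, by 2.0 kcal/mol.

The difference, the bromo member's reaction energy less the pentafluorophenyl member's, is what a formal exchange would cost or give: the bromo member's reaction forwards together with the pentafluorophenyl member's backwards.

Putting B3LYP-D3(BJ)/def2-TZVP in place of B3LYP-D3(BJ)/def2-SVP shifts the pentafluorophenyl member's reaction energy by -1.1 kcal/mol and the bromo member's by -0.2 kcal/mol; the difference between the two changes by 0.9 kcal/mol, from -2.9 kcal/mol to -2.0 kcal/mol.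

From 53 reactions of this class 71 pairs were formed and counted: a reaction energy shifts by 0.3 kcal/mol in the median, a difference by 0.2 kcal/mol (sizes only); eight in ten differences change by 0.6 kcal/mol at most; a lower member is named at B3LYP-D3(BJ)/def2-SVP in 49 pairs; at B3LYP-D3(BJ)/def2-TZVP that member stays lower in 46, gives way in none, and the call is too close in 3; that count includes this pair.

Given a further pair from this class, carry the difference at B3LYP-D3(BJ)/def2-SVP over unchanged; eight times out of ten the difference at B3LYP-D3(BJ)/def2-TZVP lies within 0.6 kcal/mol of that; of the 49 ranked pairs the ranking survives in 46; one reaction energy alone shifts by 0.3 kcal/mol in the median, more than the 0.2 kcal/mol of a difference but short of double; the accuracy of either level is not what these counts test.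

For this pair the rule is off by 0.9 kcal/mol, a miss outside the 0.6 kcal/mol that covers eight pairs in ten; and the bromo member keeps the lower reaction energy from B3LYP-D3(BJ)/def2-SVP to B3LYP-D3(BJ)/def2-TZVP.

How often such an estimate holds was counted on some computed cases of the class; for further cases it may hold less often.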